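Bonds to make and break, read off `C[C:5](C)=[N+:3]=[N-:6].c1coc([C:2]#[N:7])n1>>C[C:5]1(C)[N:3]=[N:6][N:7]=[C:2]1c1ncco1`: C5-C2 and N6-N7 are the two that form. On the breaking side, C5-N3 drops to a single bond and C2-N7 drops from a triple to a double bond. The step drawn here, read from left to right, is a 1,3-dipolar cycloaddition of a diazo compound to a cyano group. The diazo compound has three atoms in a row: C5, N3 and N6. C5 is the carbon end and carries two methyl groups and a double bond to N3. N3 carries the formal positive charge and N6, the terminal nitrogen, carries the formal negative charge. The other molecule is an oxazole, a ring of five atoms with one oxygen and one nitrogen. Its cyano group stands on the ring carbon between those two atoms, with C2 as the cyano carbon and N7 as the terminal nitrogen. What is new in the product is a ring of five atoms, made of C5, N3, N6, N7 and C2, with no formal charges left. C5 is now a saturated carbon bearing its two methyl groups, and C2 bears the oxazole ring. The two barriers are taken from the separated molecules; one level serves throughout, B3LYP-D3(BJ)/def2-SVP, for geometries and harmonic frequencies too; free energies are for ideal gases at 1 atm each, 298.15 K; in this class two molecules meet at the saddle point. A free energy of activation holds more than the electronic barrier: the changes in zero-point energy and thermal enthalpy, and the entropy change times minus the temperature. This step's correction, +14.2 kcal/mol, is the barrier in free energy, 20.6 kcal/mol, less the electronic barrier, 6.4 kcal/mol. Two molecules become one unit at the saddle point, so free motion turns into vibration: the entropy term alone comes to +13.6 kcal/mol. Over 57 counted steps of the class: a median correction of +14.0 kcal/mol, +12.5 kcal/mol to +14.7 kcal/mol for four in five; this step's correction lies inside that range. With only the electronic barrier of a further step in hand: add 14.0 kcal/mol, keep 1.5 kcal/mol as margin; at least four of five counted steps lay inside. 6.4 kcal/mol plus 14.0 kcal/mol makes 20.4 kcal/mol; computed: 20.6 kcal/mol; the gap, 0.2 kcal/mol, lies inside the margin.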